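Two reactions stand on the board today, and you take them in this order: `N[C:3](=O)[N@H+:8](O)[O-:7]>>N[C:3](=O)[O:7][NH:8]O` and `C[CH-:4]/[NH+:6]=[CH:2]\[CH3:1]>>C[CH2:4][NH:6][CH:2]=[CH2:1]`. Call them the first reaction and the second reaction, and keep the labels of each to its own drawing.

Read the first reaction from the left. What goes in? A compound built around N8, a nitrogen with four neighbours and a formal plus charge. Those neighbours are a hydrogen, a hydroxyl group, the oxygen O7 with its formal minus charge, and C3, the carbon of a carbamoyl group, which also holds a carbonyl oxygen and an amino group. The plus and the minus sit on neighbouring atoms, and the reactant as a whole is neutral. Now look to the right of the arrow. C3-O7 forms, a new link between the carbonyl carbon and the oxygen that carried the minus charge. N8-C3 breaks. N8-O7 is drawn as a single line on both sides of the arrow. You can read the whole change as the carbamoyl group shifting from N8 to its neighbour O7, and at the transition state the reacting atoms C3, N8 and O7 form a ring of three atoms. Every hydrogen stands on the same atom at both ends: the amino group keeps its hydrogens, N8 keeps its own, and the hydroxyl group stays whole. The product is free of formal charges, and its new chain runs from C3 through O7 and N8 to the hydroxyl oxygen.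

Each barrier is counted from the minimum at the reactant end of the path; all stand at ωB97M-V/def2-TZVP on geometries from B3LYP-D3(BJ)/def2-SVP in the gas phase. Zero-point and thermal terms come from a frequency calculation at B3LYP-D3(BJ)/def2-SVP, at 298.15 K. The first reaction's barrier in kcal/mol: electronic energy 21.0; with zero-point energy 20.6; enthalpy 20.0; free energy (harmonic, 1 atm) 21.3; free energy (low modes after Grimme, 1 M) 21.2.

Turn now to the second reaction, where the atoms are carbon and nitrogen and hydrogen alone. What goes in this time? An open chain that runs from a methyl group through C4 and N6 to C2 and ends in C1, a second methyl carbon. C4 holds the formal minus charge, N6 holds the formal plus charge and a hydrogen, and a double bond joins N6 to C2. H1 is one of the hydrogens on C1. Follow that hydrogen across the arrow. C4-H1 forms and C1-H1 breaks, and H1 passes from the methyl carbon on one side of N6 to the charged carbon on the other side. C2-C1 rises to a double bond, and N6-C2 drops to a single bond. C4-N6 is drawn as a single line on both sides of the arrow. The formal charges are gone from the product, and N6 ends up between two carbon groups with its own hydrogen still in place. The vinyl group is built from C2 and C1, and the ethyl group from C4, its methyl group and H1.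

For the second reaction, in kcal/mol: 20.7 in electronic energy, 18.8 with zero-point energy, 18.0 as an enthalpy, 19.8 as a free energy (harmonic, 1 atm), 19.6 as a free energy (low modes after Grimme, 1 M). A move of the standard state from 1 atm to 1 M changes neither free-energy barrier: one species goes in and one saddle point comes out in each reaction. The low modes' treatment after Grimme moves the first reaction's barrier by -0.1 and the second's by -0.2 kcal/mol in the last step, apart from the standard state.

Lay the two drawings next to each other. Each reactant places a formal plus on a nitrogen and a formal minus on the atom beside it, and each product is free of formal charges. Each reactant also carries a hydrogen on that charged nitrogen. The two differ in what they are built of: the first reaction has one carbon, two nitrogens and three oxygens among its heavy atoms, the second reaction four carbons and one nitrogen. They differ in where the hydrogens sit too. In the first reaction those hydrogens stand on nitrogen and oxygen. In the second reaction they stand on carbon and on N6. With a carbamoyl group on the move in the first reaction and a lone hydrogen on the move in the second, one or more of the bonds that form or break in the second reaction end at a hydrogen atom, in the first reaction none does; both start from one molecule and end as one; the two are paired because their electronic barriers lie within 5.0 kcal/mol, their heavy atoms within three, they share no molecule and are not of one class.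

In electronic energy the two barriers lie within 1.0 kcal/mol of each other; in free energy (low modes after Grimme, 1 M) the first reaction's is the higher by 1.6 kcal/mol. Zero-point energy changes the first reaction's barrier less the second's by +1.5, the step to enthalpy by +0.2, the step to free energy by -0.5 and the last step by +0.1 kcal/mol: +1.3 kcal/mol in all, from +0.3 kcal/mol in electronic energy to +1.6 kcal/mol in free energy (low modes after Grimme, 1 M); a plus raises the first reaction's barrier against the second's. The largest of the four parts is that of zero-point energy; in 74 of every 100 pairs of this kind (a hydrogen at the changing bonds in one reaction alone; both from one molecule to one) chosen as this one is, computed alike, in which one step leads at all, the same step leads. Adding zero-point energy moves the second reaction's barrier by -1.9 and the first reaction's by -0.4 kcal/mol: the second reaction's step is the lower.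

In the second reaction as drawn, C1-H1 sits in the methyl group on C2, at the end of the chain, and it is the bond that breaks there. The drawings show four bonds to hydrogen at the start of the first reaction and nine at the start of the second. Above 2,500 cm-1 the first reaction has four modes in the reactant and four at the saddle point, the second nine and eight; in both the first count equals the number of bonds to hydrogen atoms; C1-H1, the one bond to hydrogen that breaks in the second reaction, stands beside one such mode that is missing at its saddle point; the first reaction has no bond to hydrogen that breaks and keeps every such mode. The modes above 2,500 cm-1 move the first reaction's barrier by -0.1 and the second's by -4.1 kcal/mol: the second reaction's part is the lower; all other modes together move the first's by -0.3 and the second's by +2.2 kcal/mol. In this pair, as in 79 of 100 of its kind, the lower zero-point step is that of the reaction with a hydrogen among the atoms whose bonds form or break; here every pair of the kind is counted, whichever step leads, and only the two zero-point steps are compared. Stretches of bonds to hydrogen make up the modes above 2,500 cm-1; the second reaction's saddle point has one such stretch fewer than the reactant, that of the bond to hydrogen that breaks, and that stretch's zero-point energy comes off the barrier; the modes above 2,500 cm-1 put 4.0 kcal/mol between the two zero-point steps, and all other modes together close 2.5 kcal/mol of that gap again.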